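`C=CC[N+:8](=[CH2:4])[O-:7].C1CC1[CH:1]=[CH2:2]>>C=CC[N:8]1[CH2:4][CH2:2][C@H:1](C2CC2)[O:7]1`

`C=CC[N+:8](=[CH2:4])[O-:7].O=[N+]([O-])[CH:1]=[CH2:2]>>C=CC[N:8]1[CH2:4][CH2:2][C@H:1]([N+](=O)[O-])[O:7]1`

Taken from left to right as drawn, the one reaction is a 1,3-dipolar cycloaddition of a nitrone to an alkene and so is the other.

One group separates the cyclopropyl member from the nitro member: C1 carries a cyclopropyl group in the one and a nitro group in the other. The left-hand side of each reaction holds two separate molecules. One is the same nitrone in both members, with C4 doubly bonded to N8, O7 singly bonded to N8, a formal plus charge on N8 and a formal minus charge on O7. The other is an alkene whose double bond joins C1 to C2, with C2 a methylene end. The right-hand side of each reaction is a single molecule containing a ring of five atoms: N8, C4, C2, C1 and O7, closing back on N8. Two bonds are new there, C4-C2 and O7-C1. C4-N8 drops to a single bond, and C2-C1 drops to a single bond. The formal charges on N8 and O7 are gone. The changed group stands directly on C1, an atom whose bonds change, on both sides of the reaction. On the left-hand side, C1 is an alkene carbon. On the right-hand side, C1 is a ring carbon with O7 and C2 as its ring neighbours.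

A reaction energy is, for both members, the difference between the separate, relaxed molecules of the two sides, left-hand side subtracted from right-hand side; reaction energies are ranked with their signs, the more negative being the lower, and not ranked at 1.0 kcal/mol or less apart; neither the kind of energy nor the medium changes: each number is an electronic reaction energy in the gas phase; the four numbers rest on the structures optimised at B3LYP-D3(BJ)/def2-SVP.

At M06-2X/def2-TZVP the cyclopropyl member shows a reaction energy of -34.9 kcal/mol, the nitro member one of -38.2 kcal/mol; the two differ by 3.3 kcal/mol, with the nitro member the lower.

The cyclopropyl member has a reaction energy of -36.3 kcal/mol at ωB97M-V/def2-TZVP, the nitro member one of -38.8 kcal/mol; the difference comes to 2.5 kcal/mol, and the lower value belongs to the nitro member.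

The difference, the nitro member's reaction energy less the cyclopropyl member's, is what a formal exchange would cost or give: the nitro member's reaction forwards together with the cyclopropyl member's backwards.

Putting ωB97M-V/def2-TZVP in place of M06-2X/def2-TZVP shifts the cyclopropyl member's reaction energy by -1.4 kcal/mol and the nitro member's by -0.6 kcal/mol; the difference between the two changes by 0.8 kcal/mol, from -3.3 kcal/mol to -2.5 kcal/mol.

The count for this class covers 278 pairs built from 342 reactions: a pair's difference changes by a median of 0.4 kcal/mol, against 1.5 kcal/mol for a reaction energy alone, both as sizes; in eight pairs out of ten the change is 0.6 kcal/mol or less; a lower member is named at M06-2X/def2-TZVP in 182 pairs; at ωB97M-V/def2-TZVP that member stays lower in 168, gives way in none, and the call is too close in 14; that count includes this pair.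

On a further pair from this class, take the difference at ωB97M-V/def2-TZVP to be its value at M06-2X/def2-TZVP: within 0.6 kcal/mol of that value eight times out of ten; of the 182 ranked pairs the ranking survives in 168; the 0.4 kcal/mol of a difference compares with 1.5 kcal/mol for a reaction energy on its own: at least double; what is measured is the change of level, not the error of either level.

This pair's own difference changes by 0.8 kcal/mol between the two settings, outside the rule's 0.6 kcal/mol; at M06-2X/def2-TZVP as at ωB97M-V/def2-TZVP, the lower reaction energy belongs to the nitro member.

How often such an estimate holds was counted on some computed cases of the class; for further cases it may hold less often.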